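Question: for the addition drawn as `FC(F)(F)[C:7]([CH:3]=[CH2:2])=[CH2:5].CNC(=O)[CH:4]=[CH2:6]>>CNC(=O)[C@@H:4]1[CH2:5][C:7](C(F)(F)F)=[CH:3][CH2:2][CH2:6]1`, how high is the barrier, how long are the two new bonds at the saddle point, and where on the path does that saddle point lie?

On seeing the structures, the forecaster thought of a cycloaddition of a diene to the alkene of an acrylamide. The forecaster reasoned that the trifluoromethyl group on C7 pulls electron density out of the diene. It reasoned that the amide group does the same to the alkene. Neither molecule would then be polarised toward the other, so the barrier was expected to lie above that of an unsubstituted diene with the same kind of alkene. For the lengths, the forecaster argued that the amide group makes C6 the site that takes electrons most readily. The bond from C2 to C6 should therefore be the shorter of the two at the saddle point. The forecaster judged C4 to be the less eager end of the alkene, and it thought that the place of C5 next to the carbon with the trifluoromethyl group would hold that end back. The bond from C5 to C4 was expected to be the longer one. Both distances would still stand above a single bond's length, so the forecaster concluded that the saddle point comes early.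

Now the drawn structures. C2-C6 forms and C5-C4 forms, which gives a ring of six carbon atoms in the product. C2-C3, C7-C5 and C6-C4 each drop to a single bond, and C3-C7 rises to a double bond. To name the two molecules: partner A is `[CH2:2]=[CH:3][C:7](=[CH2:5])C(F)(F)F`, which bears C2, C3, C5 and C7, and partner B is `[CH2:6]=[CH:4]C(=O)NC`, which bears C4 and C6. The reacting atoms form a ring of six atoms at the transition state, which is endo with partner A s-cis.

The geometry comes next. The optimised saddle point has a single imaginary frequency of 460i cm-1, and it shows C2-C6 at 2.18 Å at the transition state. On this distance, the forecast of 2.15 Å for C2-C6 came out 0.03 Å too short, which counts as a hit. The other new bond appears as C5-C4 at 2.38 Å. The forecast of 2.40 Å for C5-C4 came out 0.02 Å too long, which counts as a hit. At the far end both distances are those of ordinary single bonds, with C2-C6 at 1.53 Å at the product end of the path and C5-C4 at 1.53 Å.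

How far have the bonds come? A word on definitions: bond orders are Wiberg bond orders in the IAO basis and charges are IAO charges, at B3LYP-D3(BJ)/def2-SVP. In the calculation C2-C6 stands at 38% of its change in bond order at the transition state, and C5-C4 stands at 28% of its change in bond order. For the pair, the two forming bonds have made 33% of their change in bond order on average. As to the place of the saddle point on the path, the blind forecast that the transition state would be early holds: the saddle point is early.

The energy remains. The convention is this: unless something else is named, an energy here is an electronic energy with zero-point energy at ωB97M-V/def2-TZVP on geometries from B3LYP-D3(BJ)/def2-SVP in the gas phase, and a barrier is counted from the separated molecules. The ring closure comes with a reaction energy in electronic energy with zero-point energy between the separate, relaxed molecules of the two sides at ωB97M-V/def2-TZVP//B3LYP-D3(BJ)/def2-SVP in the gas phase that comes to -45.1 kcal/mol. A split of the climb at the level of the geometry is available: the 18.1 kcal/mol of electronic energy to distort partner A, the 8.2 kcal/mol of electronic energy to distort partner B and the electronic interaction energy of -18.4 kcal/mol between them add up to the barrier of 7.9 kcal/mol in electronic energy above the separated molecules at B3LYP-D3(BJ)/def2-SVP in the gas phase. The calculation finds a barrier in electronic energy with zero-point energy above the separated molecules at ωB97M-V/def2-TZVP//B3LYP-D3(BJ)/def2-SVP in the gas phase that comes to 17.0 kcal/mol. Against that figure, the blind forecast of 24.0 kcal/mol for the barrier in electronic energy with zero-point energy above the separated molecules at ωB97M-V/def2-TZVP//B3LYP-D3(BJ)/def2-SVP in the gas phase came out 7.0 kcal/mol too high.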